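`C=[CH2:4].[H]/N=C(/N)[N:7]=[C:5]=O`

The bonds of this step change inside a ring of four reacting atoms at the saddle point, C4, C5, N7 and H4, in the reaction `C=[CH2:4].[H]/N=C(/N)[N:7]=[C:5]=O>>[H]/N=C(/N)[NH:7][C:5](=O)[CH:4]=C`. Sorted by what happens to the bonds, this step stands with steps that start from two molecules, from a public data set, recomputed at one level, in which likewise a carbon-carbon bond forms, a hydrogen-nitrogen bond forms, a carbon-hydrogen bond breaks and a carbon-nitrogen double bond becomes a single bond. The class takes in which changing bonds share an atom and leaves out all else in a structure; in size the members go up to 10 non-hydrogen atoms. One molecule is ethene, `C=[CH2:4]`: two carbons joined by a double bond, each bearing two hydrogens. The labelled carbon C4 carries H4, a second hydrogen and the double bond to its methylene neighbour. The other molecule, `[H]/N=C(/N)[N:7]=[C:5]=O`, is an isocyanate. Its carbon C5 stands between an oxygen and the nitrogen N7, with a double bond to each of them. N7 bears no hydrogen, and its remaining bond goes to a guanidine carbon, which carries three nitrogens: N7 itself, an amino group and an imine nitrogen with its hydrogen. The two molecules react at the isocyanate unit and at one carbon of ethene. C5-C4 forms between the isocyanate carbon and the ethene carbon. N7-H4 forms at the isocyanate nitrogen. C4-H4 breaks, and N7-C5 drops to a single bond. In the product, `[H]/N=C(/N)[NH:7][C:5](=O)[CH:4]=C`, C4 bears C5 where it bore H4, and the former ethene unit is now a vinyl group on C5. C5 is now the carbonyl carbon of an amide, and N7 is its nitrogen, bearing the former H4 and linked to the guanidine carbon. The two barriers are taken from the separated molecules; one level serves throughout, B3LYP-D3(BJ)/def2-SVP, for geometries and harmonic frequencies too; free energies are for ideal gases at 1 atm each, 298.15 K; in this class two molecules meet at the saddle point. To reach a free energy of activation the electronic barrier is corrected for zero-point energy, for thermal enthalpy and, through minus the temperature times its change, for entropy. This step's barrier goes from 52.8 kcal/mol in electronic energy to 62.7 kcal/mol in free energy: by +9.9 kcal/mol. Taken alone the entropy term amounts to +12.0 kcal/mol; joining two freely moving molecules into one unit at the saddle point trades translation and rotation for vibration. +9.0 kcal/mol is the median correction over 75 of the class's steps, and +7.4 kcal/mol to +11.2 kcal/mol holds four in five of them; the step told here lies inside that range. On a further step of the class add 9.0 kcal/mol to the electronic barrier and keep a margin of 2.2 kcal/mol: that held in at least four of five counted steps. 52.8 kcal/mol plus 9.0 kcal/mol makes 61.8 kcal/mol; computed: 62.7 kcal/mol; the gap, 0.9 kcal/mol, lies inside the margin.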